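Let us put the step on the board: `CS(=O)(=O)/[CH:6]=[CH:4]/[CH:2]=[CH2:5].FC(F)[CH:3]=[O:9]>>CS(=O)(=O)[C@@H:6]1[CH:4]=[CH:2][CH2:5][C@H:3](C(F)F)[O:9]1`. We begin with what sits where. C6 carries the methylsulfonyl group and stands at one end of a chain of four carbons with two double bonds, C6=C4 and C2=C5; the other end, C5, is a methylene. On the second molecule, C3 carries the difluoromethyl group and is double-bonded to O9.

As drawn, from left to right, this step is a hetero-Diels-Alder reaction of a diene with a heterodienophile.

Two bonds form, C5-C3 and C6-O9. In the product, C6, C4, C2, C5, C3 and O9 make up a ring of six atoms. C2-C4 rises to a double bond, C5-C2 and C4-C6 drop to single bonds, and C3-O9 drops to a single bond. In the calculation the transition state is endo, with the difluoromethyl group as the reference group.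

So we ask how high the barrier is. And as soon as we write a number on the board, we owe the room three answers: counted from where, at which level, in which medium?

Unless something else is named, an energy here is an electronic energy at ωB97M-V/def2-TZVP on geometries from B3LYP-D3(BJ)/def2-SVP in the gas phase and a barrier is counted from the separated molecules. On that footing the calculation gives a barrier that comes to 20.1 kcal/mol in electronic energy above the separated molecules at ωB97M-V/def2-TZVP//B3LYP-D3(BJ)/def2-SVP in the gas phase.

Now we move the zero. The two partners also form a complex at the reactant end of the path, and from that minimum we have a barrier that comes to 23.9 kcal/mol in electronic energy above the complex of the two partners at ωB97M-V/def2-TZVP//B3LYP-D3(BJ)/def2-SVP in the gas phase.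

How far apart do the two zeros lie at the level of the geometries? Counted from the complex of the two partners the barrier in electronic energy at B3LYP-D3(BJ)/def2-SVP in the gas phase is 8.0 kcal/mol higher than counted from the separated molecules. Keep basis-set superposition in mind: with a double-zeta basis, partners that sit close use each other's basis functions, so the complex and the saddle point both come out a few kcal/mol too low relative to the separated molecules.

Next we hold the structures still and change the method. Keeping the structures of the saddle point and of the minima on both sides as B3LYP-D3(BJ)/def2-SVP gave them, the barrier in electronic energy above the separated molecules in the gas phase is 13.0 kcal/mol at B3LYP-D3(BJ)/def2-SVP, 11.2 kcal/mol at PBE0-D3(BJ)/def2-SVP, 21.7 kcal/mol at ωB97X-D/def2-TZVP and 20.1 kcal/mol at ωB97M-V/def2-TZVP. We can take the changes one at a time. For the first, going from B3LYP-D3(BJ)/def2-SVP to PBE0-D3(BJ)/def2-SVP//B3LYP-D3(BJ)/def2-SVP, in electronic energy in the gas phase, lowers the barrier, counted from the separated molecules, by 1.8 kcal/mol. For the second, going from B3LYP-D3(BJ)/def2-SVP to ωB97X-D/def2-TZVP//B3LYP-D3(BJ)/def2-SVP, in electronic energy in the gas phase, raises the barrier, counted from the separated molecules, by 8.7 kcal/mol.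

One question from the board remains, and we take it in three turns. To start, at B3LYP-D3(BJ)/def2-SVP, in electronic energy, a conductor-like polarizable continuum model of acetonitrile in place of the gas phase raises the barrier, counted from the separated molecules, by 1.8 kcal/mol. Beside that, at B3LYP-D3(BJ)/def2-SVP, in electronic energy, the SMD (solvation model based on density) continuum model of acetonitrile in place of the gas phase moves the barrier, counted from the separated molecules, by 0.7 kcal/mol: the two values count as about the same. Then, at B3LYP-D3(BJ)/def2-SVP, in electronic energy, the SMD (solvation model based on density) continuum model of toluene in place of the gas phase moves the barrier, counted from the separated molecules, by 0.5 kcal/mol: the two values count as about the same.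

Where does the step lead, once the ring is closed?

The step has a reaction energy that comes to -32.4 kcal/mol in electronic energy between the minima at the two ends of the path at B3LYP-D3(BJ)/def2-SVP in the gas phase.

It also has a reaction energy that comes to -30.7 kcal/mol in electronic energy between the minima at the two ends of the path at ωB97M-V/def2-TZVP//B3LYP-D3(BJ)/def2-SVP in the gas phase.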